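In `C/[CH:7]=[N+:4](/C)[O-:3].FC(F)[C:2](C1CC1)=[O:6]>>C[C@@H:7]1[N:4](C)[O:3][C@:2](C(F)F)(C2CC2)[O:6]1`, the left-hand reactant has a methyl group and a hydrogen on C7, which is double-bonded to N4; N4 carries a methyl group of its own and a positive formal charge, and O3 on N4 carries the negative formal charge. The other reactant is a ketone: C2 is double-bonded to O6 and carries a difluoromethyl group and a cyclopropyl group. As drawn, from left to right, this step is a 1,3-dipolar cycloaddition of a nitrone to a carbonyl group.

The product, `C[C@H:7]1[O:6][C@@:2](C(F)F)(C2CC2)[O:3][N:4]1C`, is one molecule that holds every atom of both reactants in a five-membered ring of two carbons, two oxygens and one nitrogen. Two new bonds appear on the product side: C7-O6 forms between the nitrone carbon and the carbonyl oxygen, and O3-C2 forms between the nitrone oxygen and the carbonyl carbon. C7-N4 drops to a single bond, and O6-C2 drops to a single bond. The formal charges on N4 and O3 are gone from the product as drawn. C2 now has two ring oxygens beside its two carbon groups. C7 and C2 are stereocentres in the product, each drawn with a set configuration.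

One set of geometries, optimised at B3LYP-D3(BJ)/def2-SVP, serves both levels; the energies are electronic, in the gas phase; a reaction energy is the difference between the separate, relaxed molecules of the two sides. This step's reaction energy reads -16.0 kcal/mol at B3LYP-D3(BJ)/def2-SVP and -6.9 kcal/mol at B3LYP-D3(BJ)/def2-TZVP, a shift of +9.1 kcal/mol. In this class, with 39 steps counted, the median shift is +8.1 kcal/mol, with eight of ten between +5.9 kcal/mol and +9.1 kcal/mol; this step is among those counted and lies at the upper end of that span. For a further step in this class, the reaction energy at B3LYP-D3(BJ)/def2-TZVP is estimated as the one at B3LYP-D3(BJ)/def2-SVP plus 8.1 kcal/mol, usually to within 2.2 kcal/mol (how far that span reaches from its median); it is the shift's spread that the margin measures: how near either level comes to the true value is another matter. Worked on this step, -16.0 kcal/mol plus 8.1 kcal/mol makes -7.9 kcal/mol, against -6.9 kcal/mol at B3LYP-D3(BJ)/def2-TZVP, a gap of 1.0 kcal/mol, inside the margin; the rule aside, 9.1 kcal/mol separates the value at B3LYP-D3(BJ)/def2-SVP from the value at B3LYP-D3(BJ)/def2-TZVP.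

How often such an estimate holds was counted on some computed cases of the class; for further cases it may hold less often.

For steps of this kind the more reliable ωB97M-V/def2-TZVP puts the reaction energy about 12 kcal/mol lower than B3LYP-D3(BJ)/def2-TZVP does, which would make it about -19 kcal/mol for this step.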